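In the reaction as drawn, `O=[c:9]1[o:2][c:3](-c2ccccc2)[n:8][n:7]1-c1ccncc1>>O=[C:9]=[O:2].c1ccc([C:3]#[N+:8][N-:7]c2ccncc2)cc1`, a phenyl group stands on C3 and a pyridine ring on N7, attached through the carbon opposite the pyridine nitrogen. As drawn, from left to right, this step is a loss of carbon dioxide from a 1,3,4-oxadiazol-2(3H)-one to a nitrile imine. The reactant holds a five-membered ring of two carbons, two nitrogens and one oxygen. O2 bridges C3 and C9, N7 and N8 are bonded to each other, C3 carries a double bond to N8, and C9 bears a carbonyl oxygen outside the ring. Neither C3 nor C9 bears a hydrogen, and the reactant is drawn with no formal charges. Two ring bonds break, C3-O2 and N7-C9, and the one ring becomes two separate molecules. One product, `O=[C:9]=[O:2]`, is carbon dioxide: it holds C9, O2 and the former carbonyl oxygen, and C9-O2 rises to a double bond. The other product, `[C:3](#[N+:8][N-:7]c1ccncc1)c1ccccc1`, is an open chain of C3, N8 and N7 bearing the phenyl group at one end and the pyridine ring at the other, and C3-N8 rises to a triple bond. In that chain N8 carries a formal positive charge and N7 a formal negative charge. Every structure stays as optimised in the gas phase; a solvent model changes the energy alone; every barrier is taken from the reactant at its lowest located minimum; barriers are told in electronic energy, at B3LYP-D3(BJ)/def2-SVP. In the gas phase this step's barrier is 52.8 kcal/mol; in a conductor-like polarizable continuum model of acetonitrile it is 49.6 kcal/mol, and the shift is -3.2 kcal/mol. With 111 steps of this class counted, the same change of medium shifts the barrier by -4.0 kcal/mol in the median, and by -5.4 kcal/mol to -2.7 kcal/mol in eight of ten; this step is one of the counted; it lies within that span. With a further step of the class in view, its barrier in the gas phase less 4.0 kcal/mol stands for the one in the conductor-like model of acetonitrile; the margin on that is 1.4 kcal/mol, the farthest that the span runs from its median; the margin speaks of the shift alone and leaves open whether the continuum model is right. Carried out on this step, the rule gives 52.8 kcal/mol less 4.0 kcal/mol, that is 48.8 kcal/mol, while the conductor-like model of acetonitrile gives 49.6 kcal/mol; the two lie 0.8 kcal/mol apart, inside the margin; with nothing taken off the gap would be 3.2 kcal/mol.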